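Two bonds have to be made in `N#CC[C:1]#[N+:3][S-:8].C/[CH:6]=[N:2]/c1ccc(Cl)cc1>>C[C@@H:6]1[C:1](CC#N)=[N:3][S:8][N:2]1c1ccc(Cl)cc1`: C1-C6 and S8-N2. Nothing is drawn as breaking outright. C6-N2 drops to a single bond, and C1-N3 is drawn triple on the left and double on the right.

Reading the partners as a bench chemist does, the left-hand molecule is a short chain. C1 carries a methylene with a cyano group on it, N3 is the middle atom with the positive charge, and S8 is the end atom with the negative charge. The cyano group on the side chain stays as it is. In the imine, C6 carries a methyl group and N2 carries the chlorophenyl ring. The drawn product holds a five-membered ring of C1, N3, S8, N2 and C6, with no formal charges left, and C6 is drawn as a stereocentre. This pairing puts carbon on carbon and sulfur on nitrogen.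

As drawn, from left to right, this step is a 1,3-dipolar cycloaddition of a nitrile sulfide to an imine. This way round is computed here as a rival to the other one; whether partners of these two kinds take it in an experiment is not said here.

Two questions are open for me. How high is the barrier between the separate molecules and this ring? And how much does that figure differ from one level to the next? Any barrier I quote comes with its level attached, so the same saddle point has to be scored more than once. The saddle point and the minima on both sides were optimised at B3LYP-D3(BJ)/def2-SVP in the gas phase, and every other level here is a single point on those geometries.

To keep the numbers straight, unless something else is named, an energy here is an electronic energy at B3LYP-D3(BJ)/def2-SVP in the gas phase, and a barrier is counted from the separated molecules. The starting figure is a 5.9 kcal/mol barrier in electronic energy above the separated molecules at B3LYP-D3(BJ)/def2-SVP in the gas phase. Scoring the same saddle point again, the calculation arrives at a 5.8 kcal/mol barrier in electronic energy above the separated molecules at PBE0-D3(BJ)/def2-SVP//B3LYP-D3(BJ)/def2-SVP in the gas phase. The next single point brings a 12.4 kcal/mol barrier in electronic energy above the separated molecules at M06-2X/6-31G(d)//B3LYP-D3(BJ)/def2-SVP in the gas phase. The remaining one brings a 14.6 kcal/mol barrier in electronic energy above the separated molecules at M06-2X/def2-TZVP//B3LYP-D3(BJ)/def2-SVP in the gas phase.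

Now the two ends of the step: how much energy separates the ring from the two starting molecules? The optimised structures give a reaction energy in electronic energy between the separate, relaxed molecules of the two sides at B3LYP-D3(BJ)/def2-SVP in the gas phase that comes to -32.4 kcal/mol. Scored again, those minima have a reaction energy in electronic energy between the separate, relaxed molecules of the two sides at PBE0-D3(BJ)/def2-SVP//B3LYP-D3(BJ)/def2-SVP in the gas phase that comes to -40.5 kcal/mol. The next single points have a reaction energy in electronic energy between the separate, relaxed molecules of the two sides at M06-2X/6-31G(d)//B3LYP-D3(BJ)/def2-SVP in the gas phase that comes to -36.3 kcal/mol. The remaining pair of minima, scored once again, has a reaction energy in electronic energy between the separate, relaxed molecules of the two sides at M06-2X/def2-TZVP//B3LYP-D3(BJ)/def2-SVP in the gas phase that comes to -35.6 kcal/mol.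

Back to the barrier, with each level set against the one that found the geometry, in the same order. Going from B3LYP-D3(BJ)/def2-SVP to PBE0-D3(BJ)/def2-SVP//B3LYP-D3(BJ)/def2-SVP, in electronic energy in the gas phase, moves the barrier, counted from the separated molecules, by 0.1 kcal/mol, which counts as about the same. Next in line, going from B3LYP-D3(BJ)/def2-SVP to M06-2X/6-31G(d)//B3LYP-D3(BJ)/def2-SVP, in electronic energy in the gas phase, raises the barrier, counted from the separated molecules, by 6.5 kcal/mol. And for the remaining level, going from B3LYP-D3(BJ)/def2-SVP to M06-2X/def2-TZVP//B3LYP-D3(BJ)/def2-SVP, in electronic energy in the gas phase, raises the barrier, counted from the separated molecules, by 8.7 kcal/mol.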